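Which bonds have to be made and broken in `CC[C@:5]1(C(=O)N(C)C)[CH2:6][C:1](=O)[O:4]1>>CC[C:5](C(=O)N(C)C)=[O:4].O=[C:1]=[CH2:6]`? The step drawn here, read from left to right, is a [2+2] cycloreversion of a beta-lactone to a ketene and a carbonyl compound.

What happens to the ring bonds? Two of them break: C6-C5 and O4-C1. No pair of atoms that starts unbonded ends up bonded. The two remaining ring bonds stay in place and change in order: C6-C1 rises to a double bond, and C5-O4 rises to a double bond.

What does the reactant look like? The beta-lactone `CC[C@:5]1(C(=O)N(C)C)[CH2:6][C:1](=O)[O:4]1` holds a four-membered ring of one oxygen and three carbons. Going round it from O4, one meets C1, then C6, then C5, and C5 closes the ring to O4.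

What does each reacting atom carry? C1 is the lactone carbonyl carbon, and its exocyclic oxygen is its one partner outside the ring. C6 is a methylene group with two hydrogens and no substituent. O4 has no partner beyond C1 and C5. All the substitution sits on C5, the ring carbon bonded to O4: it bears an ethyl group and the dimethylamide group, joined through the amide carbonyl carbon. C5 is a stereocentre as drawn.

Where does each atom end up? C6 and C1 leave as the ketene `O=[C:1]=[CH2:6]`, in which the exocyclic oxygen of the lactone is still on C1 and C6 is a terminal methylene group. C5 and O4 stay with the ethyl and dimethylamide groups in `CC[C:5](C(=O)N(C)C)=[O:4]`. There C5 is a carbonyl carbon with three neighbours, and the stereocentre is gone. The new carbonyl group stands directly beside the amide carbonyl group, with the ethyl group on one side of the pair and the dimethylamino nitrogen on the other.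

Where between `CC[C@]1(C(=O)N(C)C)CC(=O)O1` and these two products does the saddle point of this step lie?

Energies are electronic, at B3LYP-D3(BJ)/def2-SVP in the gas phase, counted from the minimum at the reactant end of the path; how far a bond has come means the share made of its change in Wiberg bond order between the path's two ends. The step has a barrier of 53.3 kcal/mol and a reaction energy of +25.4 kcal/mol. The saddle point in numbers: C6-C5 2.29 Å (bond order 0.33) and O4-C1 1.75 Å (bond order 0.46). 61%: so far, on the mean, the two breaking bonds have come at the saddle point; over 143 steps of the class, computed alike, the median is 62%, and the middle eight tenths run from 55% to 68%: this step lies inside that span. These steps split at their median reaction energy, +25.4 kcal/mol: the less uphill half has its saddle points at a median of 57%, the other half at 65%: in this class the bonds have come less far at the saddle points of the less uphill steps; this step is of the less uphill half. Three classes computed alike, in the order of their median reaction energies, each with that median and with the median of how far the bonds have come at its saddle points: a 1,3-dipolar cycloaddition of an azomethine imine to an alkene, 120 steps: -37.5 kcal/mol, 31%; a loss of carbon dioxide from a beta-lactone ([2+2] cycloreversion to an alkene), 142 steps: -14.7 kcal/mol, 59%; this step's class, 143 steps: +25.4 kcal/mol, 62%. Eight of ten or more of the steps of this step's class keep within 7 points of its median; allow for as much on a next step of the class; less far the less uphill that next step is.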